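The drawn structure is `O=C1/C(=[CH:7]/[CH:5]2[CH2:3][CH2:1][CH2:6][CH2:2][CH2:4]2)S/C(=N\c2ccccc2)N1c1ccccc1`. From the phenyl ring on the imine nitrogen, the walk enters the thiazolidinone ring at the carbon lying between sulfur and the ring nitrogen, which carries a second phenyl ring. It continues through the carbonyl carbon to the ring carbon that holds the exocyclic double bond to C7. C7 carries one hydrogen and a single bond to C5, and C5 belongs to the cyclohexane ring, which runs C5-C3-C1-C6-C2-C4 and closes back on C5. That ring is the moving part. No bond forms or breaks: this is a cyclohexane ring leaving its chair. The arm at C5 is its only substituent. The origin of structures and energies is a neural network potential, OrbMol v2.

The forecaster, given only the drawing and the motion, took the ring for a plain saturated carbocycle with one substituent and let the parent ring's inversion set the scale. Leaving the chair meant flattening one end through a region where carbon-carbon torsions approach eclipsing and the angles at the flattened atoms widen, a cost judged to lie mostly around C1, C2, C3, C4 and C6. The heterocycle, far out along the double bond and pointing away, was thought to feel almost none of this, and the C5-C7 bond could turn a little to ease contacts with the ring hydrogens. In the twist-boat, C5 was taken to offer a site where the substituent stayed roughly pseudo-equatorial, leaving only a small charge from lost staggering around C5 and from contact between the hydrogen on C7 and the ring. Branching at C5 might stiffen the torsions a little, but the path could flatten the far end instead. The forecast therefore placed the barrier near the parent value, slightly raised, with the twist-boat well above the chair.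

The calculation then took the ring atoms along that path. The potential stands in for ωB97M-V in def2-TZVPD. In the chair, C7 on C5 is equatorial. A chair lies at the start and a twist-boat at the end. The total pucker of the ring reads 0.59 Å at the saddle, against 0.57 Å in the chair and 0.79 Å in the twist-boat. The scale is gas-phase electronic energy, from the starting minimum. The ring crosses a saddle point 11.5 kcal/mol above the start. The path was traced from one starting conformer. The guess of 10.8 kcal/mol for the barrier was 0.7 kcal/mol too low. The end lies 5.8 kcal/mol above the start. The profile also gives 5.7 kcal/mol for the reverse step. For the end minus the start the forecast stood at 5.9 kcal/mol, 0.1 kcal/mol too high. These figures describe the single passage traced here. Other ways out of this chair, and the other chair, were not computed.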